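`Fc1cc(F)cc([C:9](=[O:3])[SiH3:5])c1`

Start at C9 and look at what it carries in this reaction: `Fc1cc(F)cc([C:9](=[O:3])[SiH3:5])c1>>Fc1cc(F)cc([C:9][O:3][SiH3:5])c1`. As drawn, C9 in `[O:3]=[C:9]([SiH3:5])c1cc(F)cc(F)c1` holds three groups: O3 through a double bond, Si5 through a single bond, and an aryl ring through a single bond. No hydrogen sits on C9. Si5 carries three hydrogens beside C9, and O3 has C9 as its sole neighbour. The step drawn here, read from left to right, is a 1,2-shift of silicon from carbon to oxygen in an acylsilane.

Now the ring on its own. It has six carbons and two fluorines, and both fluorines stand meta to the point of attachment. The two ortho carbons carry hydrogen, and so does the carbon between the two fluorine-bearing carbons. No fluorine stands on a reacting atom or on a carbon bonded to one.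

Reading across the arrow, Si5-C9 breaks and Si5-O3 forms, so the silyl group changes its partner within the one molecule. C9 and O3 stay bonded to each other, and C9-O3 drops to a single bond. Both sides hold the same atoms, nothing enters or leaves, and neither side carries a formal charge. The silyl group keeps its three hydrogens. What is new in `Fc1cc(F)cc([C:9][O:3][SiH3:5])c1`: O3 now bears C9 and Si5, and C9 now holds just O3 and the ring, with no third group.

Gas phase, electronic energies, barriers from the reactant at its lowest located minimum; the geometries come from B3LYP-D3(BJ)/def2-SVP. -6.6 kcal/mol: by so much this step's barrier moves from B3LYP-D3(BJ)/def2-SVP, 35.8 kcal/mol, to ωB97M-V/def2-TZVP, 29.2 kcal/mol. In its class, 77 steps computed alike, the same change comes to -7.0 kcal/mol in the median and to between -7.7 kcal/mol and -6.7 kcal/mol in eight of ten: this step lies over the upper end of that span. What to allow for on a next step of this class computed alike: 0.7 kcal/mol around the barrier at B3LYP-D3(BJ)/def2-SVP with the class's median added, as in eight of ten or more of these steps. For this step the sum is 28.8 kcal/mol and the barrier at ωB97M-V/def2-TZVP 29.2 kcal/mol: 0.4 kcal/mol apart, within the allowance; that allowance is the span's longer side: a step can lie beyond the nearer end of the span and within the allowance; without the median added the miss is 6.6 kcal/mol; this step is itself among the 77 steps counted.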